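`COC[NH2+:8][BH3-:4].C[C:2](CCC#N)=[O:3]`

On the amine borane side of the drawing, the nitrogen N8 carries a methoxymethyl group and the hydrogen H8, and it is bonded to the boron B4, which holds the hydrogen H4. On the ketone side, the carbonyl carbon C2, doubly bonded to O3, carries a methyl group and a two-carbon chain that ends in a cyano group. Drawn in full, the step is `COC[NH2+:8][BH3-:4].C[C:2](CCC#N)=[O:3]>>COC[NH:8][BH2:4].C[C@@H:2](CCC#N)[OH:3]`. As drawn, from left to right, this step is a transfer of two hydrogens from an amine borane to a carbonyl group. The bonds H8-O3 and H4-C2 form, and H8-N8 and B4-H4 break. C2-O3 drops to a single bond.

From the structures one would expect a concerted path through a cyclic transition state, with no ions along the way. The forecaster judged that the methoxymethyl and cyano groups would have only a weak effect. It reasoned that a dialkyl ketone would accept a hydride less willingly than an aldehyde. The forecaster expected the barrier to be set mainly by the cost of partly breaking the boron-hydrogen bond before the new carbon-hydrogen bond was well formed. For the overall change it expected a moderately exothermic step. It reasoned that the carbonyl double bond and the two bonds to hydrogen would give way to a strong oxygen-hydrogen bond and a carbon-hydrogen bond.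

The setting, unless another is named: electronic energy, ωB97M-V/def2-TZVP//B3LYP-D3(BJ)/def2-SVP, the gas phase, with a barrier measured from the separated molecules. The saddle point of the step stands at a barrier of 5.1 kcal/mol at ωB97M-V/def2-TZVP//B3LYP-D3(BJ)/def2-SVP in the gas phase, in electronic energy, above the separated molecules. The blind forecast of 24.0 kcal/mol for the barrier in electronic energy above the separated molecules at ωB97M-V/def2-TZVP//B3LYP-D3(BJ)/def2-SVP in the gas phase was 18.9 kcal/mol too high.

The same saddle point can be counted in other kinds of energy. With zero-point energy the calculation has a barrier of 5.6 kcal/mol at ωB97M-V/def2-TZVP//B3LYP-D3(BJ)/def2-SVP in the gas phase, in electronic energy with zero-point energy, above the separated molecules. Enthalpy comes to a barrier of 4.3 kcal/mol at ωB97M-V/def2-TZVP//B3LYP-D3(BJ)/def2-SVP in the gas phase, in enthalpy, above the separated molecules. Free energy gives a barrier of 20.6 kcal/mol at ωB97M-V/def2-TZVP//B3LYP-D3(BJ)/def2-SVP in the gas phase, in free energy (harmonic, 1 atm), above the separated molecules. The treatment of low modes after Grimme gives each vibration an entropy between that of a harmonic oscillator and that of a free rotor, closer to the rotor the softer the vibration, and it leaves zero-point energy and enthalpy harmonic. With this treatment the step has a barrier of 20.4 kcal/mol at ωB97M-V/def2-TZVP//B3LYP-D3(BJ)/def2-SVP in the gas phase, in free energy (low modes after Grimme, 1 atm), above the separated molecules. With the standard state changed, the harmonic treatment yields a barrier of 18.7 kcal/mol at ωB97M-V/def2-TZVP//B3LYP-D3(BJ)/def2-SVP in the gas phase, in free energy (harmonic, 1 M), above the separated molecules. The treatment after Grimme, on that same standard state, yields a barrier of 18.5 kcal/mol at ωB97M-V/def2-TZVP//B3LYP-D3(BJ)/def2-SVP in the gas phase, in free energy (low modes after Grimme, 1 M), above the separated molecules.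

The starting point of the count is a choice as well, and the two partners also form a complex. Counted from there, the step has a barrier of 17.2 kcal/mol at ωB97M-V/def2-TZVP//B3LYP-D3(BJ)/def2-SVP in the gas phase, in electronic energy, above the complex of the two partners. The corresponding free energy comes to a barrier of 18.4 kcal/mol at ωB97M-V/def2-TZVP//B3LYP-D3(BJ)/def2-SVP in the gas phase, in free energy (harmonic, 1 atm), above the complex of the two partners.

The step ends in the products. The path shows a reaction energy of -12.9 kcal/mol at ωB97M-V/def2-TZVP//B3LYP-D3(BJ)/def2-SVP in the gas phase, in electronic energy, between the minima at the two ends of the path. The geometry level shows a reaction energy of -11.7 kcal/mol at B3LYP-D3(BJ)/def2-SVP in the gas phase, in electronic energy, between the minima at the two ends of the path. The calculation also has a reaction energy of -20.1 kcal/mol at ωB97M-V/def2-TZVP//B3LYP-D3(BJ)/def2-SVP in the gas phase, in electronic energy, between the separate, relaxed molecules of the two sides. The blind forecast of -13.0 kcal/mol for the reaction energy in electronic energy between the separate, relaxed molecules of the two sides at ωB97M-V/def2-TZVP//B3LYP-D3(BJ)/def2-SVP in the gas phase was 7.1 kcal/mol too high.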